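A: Here is the step as drawn: `C[C@:9]1([C:3](=O)c2ccc(Br)cc2)[CH:7]=[CH:4][CH:8]=[CH:6]1>>C[C:9]1=[CH:6][CH:8]=[CH:4][C@@H:7]1[C:3](=O)c1ccc(Br)cc1`. On the left, C9 is a ring carbon that bears a methyl group and the carbonyl carbon C3, and C3 carries a bromophenyl ring. C7 and C6, the ring neighbours of C9, each bear a hydrogen.

B: And on the right?

A: The methyl group stays on C9, and C7 now holds C3 beside its hydrogen. So C3-C7 forms and C3-C9 breaks. In the ring, C9-C6 and C4-C8 rise to double bonds, while C7-C4 and C8-C6 drop to single bonds. As drawn, from left to right, this step is a [1,5]-sigmatropic shift of an acyl group around a cyclopentadiene ring.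

B: Where was the saddle point located?

A: The saddle point and the minima on both sides were optimised at B3LYP-D3(BJ)/def2-SVP, and every other level here is a single point on those geometries.

B: Then two questions stay open. How high is the barrier at that level, and how far does the figure differ at the others?

A: Barriers are counted from the reactant at its lowest located minimum; unless something else is named they are given in electronic energy, in the gas phase, at B3LYP-D3(BJ)/def2-SVP. For this shift of C3 from C9 to C7, the calculation gives a barrier of 21.0 kcal/mol in electronic energy above the reactant at its lowest located minimum at B3LYP-D3(BJ)/def2-SVP in the gas phase. The overall change carries a reaction energy in electronic energy between the separate, relaxed molecules of the two sides at B3LYP-D3(BJ)/def2-SVP in the gas phase that comes to -4.9 kcal/mol.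

B: Now the other levels, one at a time. Start with B3LYP/def2-SVP, on the same basis set.

A: A single point there yields a barrier of 21.2 kcal/mol in electronic energy above the reactant at its lowest located minimum at B3LYP/def2-SVP//B3LYP-D3(BJ)/def2-SVP in the gas phase. For the overall change it has a reaction energy in electronic energy between the separate, relaxed molecules of the two sides at B3LYP/def2-SVP//B3LYP-D3(BJ)/def2-SVP in the gas phase that comes to -5.5 kcal/mol. Set against B3LYP-D3(BJ)/def2-SVP, B3LYP/def2-SVP//B3LYP-D3(BJ)/def2-SVP moves the barrier, counted from the reactant at its lowest located minimum, by 0.3 kcal/mol, which counts as about the same, both in electronic energy in the gas phase.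

B: What comes from M06-2X/def2-TZVP?

A: That single point brings a barrier of 21.4 kcal/mol in electronic energy above the reactant at its lowest located minimum at M06-2X/def2-TZVP//B3LYP-D3(BJ)/def2-SVP in the gas phase. The two sides of the step stand at a reaction energy in electronic energy between the separate, relaxed molecules of the two sides at M06-2X/def2-TZVP//B3LYP-D3(BJ)/def2-SVP in the gas phase that comes to -4.2 kcal/mol. Set against B3LYP-D3(BJ)/def2-SVP, M06-2X/def2-TZVP//B3LYP-D3(BJ)/def2-SVP moves the barrier, counted from the reactant at its lowest located minimum, by 0.4 kcal/mol, which counts as about the same, both in electronic energy in the gas phase.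

B: And the remaining one, PBE0-D3(BJ)/def2-TZVP?

A: On the same geometries it comes to a barrier of 18.7 kcal/mol in electronic energy above the reactant at its lowest located minimum at PBE0-D3(BJ)/def2-TZVP//B3LYP-D3(BJ)/def2-SVP in the gas phase. The overall change there carries a reaction energy in electronic energy between the separate, relaxed molecules of the two sides at PBE0-D3(BJ)/def2-TZVP//B3LYP-D3(BJ)/def2-SVP in the gas phase that comes to -5.4 kcal/mol. Set against B3LYP-D3(BJ)/def2-SVP, PBE0-D3(BJ)/def2-TZVP//B3LYP-D3(BJ)/def2-SVP lowers the barrier, counted from the reactant at its lowest located minimum, by 2.3 kcal/mol, both in electronic energy in the gas phase.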